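`O[C@H:1]1[CH:3]=[CH:5][CH2:8]1`

Start with the bonds that have to be made and broken, C1-C8, C1-C3, C3-C5 and C5-C8, and read them off the step as drawn: `O[C@H:1]1[CH:3]=[CH:5][CH2:8]1>>O/[CH:1]=[CH:3]/[CH:5]=[CH2:8]`. As drawn, from left to right, this step is an electrocyclic ring opening of a cyclobutene.

What is the reactant? It is a four-membered ring of carbon atoms, and you can walk round it atom by atom: C1, C3, C5, C8, and from C8 back to C1. The one double bond of the ring stands between C3 and C5, while C1-C3, C5-C8 and C1-C8 are drawn single. C3 and C5 each carry one hydrogen. C8 is a methylene carbon with two hydrogens. And what sits on C1? A hydroxyl group and one hydrogen, the one substituent on the ring. C1 is a stereocentre, and its configuration is specified in the drawing.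

Which bond breaks? C1-C8 breaks, and that opens the ring. Does any new connection between two atoms form? None does: the four carbons stay linked through C3 and C5. What happens to the bonds that remain? C1-C3 rises to a double bond, C5-C8 rises to a double bond, and C3-C5 drops to a single bond.

What do you have in the product? You have an open chain, a diene, where no ring remains. C1 is now a doubly bonded carbon bearing the hydroxyl group and one hydrogen, drawn with the hydroxyl group trans to C5 across C1-C3. C8 is now a terminal methylene carbon.

Gas phase, electronic energies, barriers from the reactant at its lowest located minimum; the geometries come from B3LYP-D3(BJ)/def2-SVP. From M06-2X/def2-TZVP to ωB97M-V/def2-TZVP this step's barrier goes from 27.0 kcal/mol to 27.3 kcal/mol: by +0.3 kcal/mol. The class's own record, 208 steps computed alike: a median move of +0.3 kcal/mol, eight of ten from 0.0 kcal/mol to +0.9 kcal/mol: this step lies inside that span. Between M06-2X/def2-TZVP and ωB97M-V/def2-TZVP the class's median move is small, +0.3 kcal/mol: on a next step of this class computed alike it is the allowance that counts: 0.6 kcal/mol around the barrier at M06-2X/def2-TZVP with the median added, as in eight of ten or more of these steps. For this step too the sum came within the allowance: 27.3 kcal/mol, 0.0 kcal/mol from its barrier at ωB97M-V/def2-TZVP.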